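Start with the groups that sit at the reacting atoms in `CC[C:2](C)=[N+:9]=[N-:7].NC(=O)[CH:6]=[CH2:3]>>CC[C@@:2]1(C)[N:9]=[N:7][C@@H:6](C(N)=O)[CH2:3]1`. As drawn, from left to right, this step is a 1,3-dipolar cycloaddition of a diazo compound to an alkene.

What is the left-hand molecule? The diazo compound `CC[C:2](C)=[N+:9]=[N-:7]` has a carbon, C2, that carries a methyl group and an ethyl group. C2 is doubly bonded to N9, which bears the formal positive charge, and N9 is doubly bonded to the terminal nitrogen N7, which bears the formal negative charge. And the right-hand molecule? It is acrylamide, `[CH2:3]=[CH:6]C(N)=O`. You can see that its carbon-carbon double bond joins C6 and C3. C6 carries one hydrogen and the primary amide group, while C3 is the unsubstituted methylene end.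

Now, which end meets which? Two bonds form. The new bond C2-C3 links the substituted carbon of the diazo compound to the methylene end of acrylamide. The new bond N7-C6 links the terminal nitrogen to the carbon that bears the amide group. Look next at the double bonds: C2-N9 drops to a single bond, and C3-C6 drops to a single bond. N9-N7 is drawn as a double bond on both sides of the arrow.

What is new in the product, `CC[C@:2]1(C)[CH2:3][C@H:6](C(N)=O)[N:7]=[N:9]1`? It is a neutral ring of five atoms, closed by the two new bonds, with N9 and N7 as adjacent ring members. C2 now bears the methyl group, the ethyl group, N9 and C3. C6 now bears its hydrogen, the amide group, N7 and C3. Each of these two carbons is drawn as a stereocentre.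

Gas phase, electronic energies, barriers from the complex of the two partners; the geometries come from B3LYP-D3(BJ)/def2-SVP. The two molecules first bind to a complex that lies 8.6 kcal/mol below them at B3LYP-D3(BJ)/def2-SVP; the saddle point lies above that complex and 0.4 kcal/mol below the separated molecules: hence the barriers here count from the complex. The depth of the complex is no sharp number here: in a double-zeta basis close partners borrow each other's basis functions, and that lowers both the complex and the transition state by a few kcal/mol against the separated molecules. The barrier of this step: 8.2 kcal/mol at B3LYP-D3(BJ)/def2-SVP; 9.5 kcal/mol at ωB97M-V/def2-TZVP; the move, +1.3 kcal/mol. For that change the class's median is +2.0 kcal/mol over 674 steps computed alike; eight of ten lie between +1.0 kcal/mol and +3.0 kcal/mol; this step lies inside that span. Add the class's median to a barrier at B3LYP-D3(BJ)/def2-SVP: in eight of ten or more of these steps the sum lay within 1.0 kcal/mol of the barrier at ωB97M-V/def2-TZVP; on a next step of the class allow for as much. For this step too the sum came within the allowance: 10.2 kcal/mol, 0.7 kcal/mol from its barrier at ωB97M-V/def2-TZVP; with nothing added the two barriers lie 1.3 kcal/mol apart; this step is one of the 674 steps counted.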